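`[CH2:7]=[S+:2][O-:4].FC(F)(F)[C:1]#[CH:3]`

Both reactions start from the same molecule, `[CH2:7]=[S+:2][O-:4]`, with its chain of C7, S2 and O4. Both bring it to a carbon-carbon triple bond between C1 and C3. In both, C7-C1 and O4-C3 form, and the ring that closes holds five atoms: C1, C3, O4, S2 and C7.

One group differs: the trifluoromethyl group in `[CH:3]#[C:1]C(F)(F)F`, the 3-nitrophenyl group in `[CH:3]#[C:1]c1cccc([N+](=O)[O-])c1`. It stands on C1. C1 is one end of the new bond C7-C1, and the change therefore sits directly on an atom that gains a bond.

What has to be known? Does a change on this carbon reach the barrier at all? Do the new bonds stand at the same stage at each saddle point? What happens to the charge on the carbon that bears the group? And where does each step end?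

Before any energy, its terms have to be fixed: the level is ωB97M-V/def2-TZVP//B3LYP-D3(BJ)/def2-SVP in the gas phase and the energies are given in electronic energy, unless something else is named; a barrier is counted from the separated molecules. On the barrier itself, going from the trifluoromethyl member to the 3-nitrophenyl member raises the barrier in electronic energy above the separated molecules at ωB97M-V/def2-TZVP//B3LYP-D3(BJ)/def2-SVP in the gas phase by 5.6 kcal/mol, from 17.8 kcal/mol to 23.4 kcal/mol.

A barrier alone leaves the saddle points unseen, and talk of bond progress needs its own terms: charges are IAO charges and bond orders are Wiberg bond orders in the IAO basis, at B3LYP-D3(BJ)/def2-SVP. Where on the path does each saddle point stand? Here the transition state is early in both members.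

The bond that ends on the substituted carbon is C7-C1. The next to ask about is its partner, O4-C3. How much of its change has each made, and what charge do C7 and O4 carry there? The two members are about the same in the share of its change in bond order that C7-C1 has made, the share of its change in bond order that O4-C3 has made, the charge on C7 and the charge on O4, all at the transition state. How do the two bonds compare within the 3-nitrophenyl member? O4-C3 and C7-C1 are about equally far along at the transition state of the 3-nitrophenyl member.

Then the two carbons of the triple bond. On C1, which bears the group, the charge on C1 at the transition state of the 3-nitrophenyl member, -0.08 e, is more positive than that at the transition state of the trifluoromethyl member, -0.14 e. On C3, the trifluoromethyl member carries a charge of -0.08 e on C3 at the transition state of the trifluoromethyl member, and the 3-nitrophenyl member carries a charge of -0.10 e on C3 at the transition state of the 3-nitrophenyl member.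

Where does each step end? The reaction energy in electronic energy between the separate, relaxed molecules of the two sides at ωB97M-V/def2-TZVP//B3LYP-D3(BJ)/def2-SVP in the gas phase for the 3-nitrophenyl member, -52.2 kcal/mol, is higher than that for the trifluoromethyl member, -60.1 kcal/mol.

One check remains for a sceptic: the same pair, read at the level of the geometries. The barrier in electronic energy above the separated molecules at B3LYP-D3(BJ)/def2-SVP in the gas phase for the 3-nitrophenyl member, 13.0 kcal/mol, is higher than that for the trifluoromethyl member, 7.9 kcal/mol.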